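`N#Cc1ccc([N:8]=[N+:5]=[N-:1])cc1.N#C/[CH:4]=[CH:2]/C#N`

Before any energy, look at the groups. You have an azide on a benzene ring: N8 carries that ring, and the ring holds a cyano group para to the azide. N5 stands in the middle with a formal positive charge, and N1 stands at the end with a formal negative one and bears no substituent. Facing it is the alkene, where C2 and C4 each carry one cyano group and one hydrogen. So each reacting carbon has a cyano group directly on it. Here is the step as drawn: `N#Cc1ccc([N:8]=[N+:5]=[N-:1])cc1.N#C/[CH:4]=[CH:2]/C#N>>N#Cc1ccc([N:8]2[N:5]=[N:1][C@@H:2](C#N)[C@@H:4]2C#N)cc1`

As drawn, from left to right, this step is a 1,3-dipolar cycloaddition of an azide to an alkene.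

What changes? Two bonds form, N8-C4 and N1-C2. C4-C2 drops to a single bond, and N8-N5 drops to a single bond as well. The product holds a ring of five atoms: N8, N5, N1, C2 and C4.

Between the two ends of the path lies a saddle point, and now you have some questions to ask. How high is it? When someone quotes you "the barrier", where does the count begin, and which method stands behind the number? Does that number move when either choice changes?

Every number needs a convention, and here we fix the setting, unless another is named: electronic energy, ωB97M-V/def2-TZVP//B3LYP-D3(BJ)/def2-SVP, the gas phase, with a barrier measured from the separated molecules. The climb to the saddle point comes out as a 19.8 kcal/mol barrier at ωB97M-V/def2-TZVP//B3LYP-D3(BJ)/def2-SVP in the gas phase, in electronic energy, above the separated molecules.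

Is that the one possible starting point? Your two molecules can also sit together as a complex, and that gives the count a second zero. Start there, and the calculation gives a 26.2 kcal/mol barrier at ωB97M-V/def2-TZVP//B3LYP-D3(BJ)/def2-SVP in the gas phase, in electronic energy, above the complex of the two partners. How far apart do the two zeros lie? Counted from the complex of the two partners the barrier in electronic energy at B3LYP-D3(BJ)/def2-SVP in the gas phase is 7.8 kcal/mol higher than counted from the separated molecules. The depth of the complex is no sharp number here: in a double-zeta basis close partners borrow each other's basis functions, and that lowers both the complex and the transition state by a few kcal/mol against the separated molecules.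

Now keep the structures and change the method. What does each method give? Level after level on the same structures (the saddle point and the minima on both sides, from B3LYP-D3(BJ)/def2-SVP), the barrier in electronic energy above the separated molecules in the gas phase reads 15.2 kcal/mol at B3LYP-D3(BJ)/def2-SVP, 17.6 kcal/mol at M06-2X/6-31G(d), 17.1 kcal/mol at PBE0-D3(BJ)/def2-TZVP, 22.4 kcal/mol at ωB97X-D/def2-TZVP and 19.8 kcal/mol at ωB97M-V/def2-TZVP.

How far does each one move the count? Take them in turn: in electronic energy in the gas phase, the change from B3LYP-D3(BJ)/def2-SVP to M06-2X/6-31G(d)//B3LYP-D3(BJ)/def2-SVP raises the barrier, counted from the separated molecules, by 2.4 kcal/mol. Next, in electronic energy in the gas phase, the change from B3LYP-D3(BJ)/def2-SVP to PBE0-D3(BJ)/def2-TZVP//B3LYP-D3(BJ)/def2-SVP raises the barrier, counted from the separated molecules, by 1.9 kcal/mol. Then, in electronic energy in the gas phase, the change from B3LYP-D3(BJ)/def2-SVP to ωB97X-D/def2-TZVP//B3LYP-D3(BJ)/def2-SVP raises the barrier, counted from the separated molecules, by 7.2 kcal/mol.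

And where does the step lead? The step has a reaction energy of -7.4 kcal/mol at B3LYP-D3(BJ)/def2-SVP in the gas phase, in electronic energy, between the minima at the two ends of the path. The step shows a reaction energy of -13.7 kcal/mol at ωB97M-V/def2-TZVP//B3LYP-D3(BJ)/def2-SVP in the gas phase, in electronic energy, between the minima at the two ends of the path.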